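How high is the barrier for this step, and which number do I quote when several are on offer?

Let's start with the drawing, before any energy: `Fc1ccccc1[C@H:1]1[CH2:3][C@H:8]2[CH:5]=[CH:7][C@@H:9]1[CH:6]=[CH:11]2>>Fc1ccccc1[CH:1]=[CH2:3].[cH:8]1[cH:5][cH:7][cH:9][cH:6][cH:11]1`. On the left, C1 carries the fluorophenyl group and is bonded to C3, a methylene carbon, and to the bridgehead C9. C3 is bonded to the other bridgehead, C8. Each bridgehead also has two alkene carbons beside it: C5 and C11 on C8, C7 and C6 on C9, with the double bonds C5-C7 and C6-C11. On the right stand the alkene with its fluorophenyl group, and benzene. Bonds C8-C3 and C9-C1 break, and C1-C3 rises to a double bond. As drawn, from left to right, this step is a retro-Diels-Alder loss of an alkene from a bicyclooctadiene to an arene.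

Here is what one would expect from the structures alone. The forecaster reasoned that trading two sigma bonds for two pi bonds should cost energy. It reasoned that the forming benzene ring and the opening of the rigid cage should largely repay that cost. Conjugation of the new double bond with the fluorophenyl ring should add further stabilization. The forecaster expected a reaction that ends downhill. A transition state already partly benzene-like should lie lower than that of a plain cyclohexene cycloreversion. The aryl group on C1 should lower the barrier slightly, and the remote fluorine should matter little.

A number needs a footing: unless something else is named, an energy here is an electronic energy at ωB97M-V/def2-TZVP on geometries from B3LYP-D3(BJ)/def2-SVP in the gas phase, and a barrier is counted from the reactant at its lowest located minimum. Your step has a barrier of 31.5 kcal/mol in electronic energy above the reactant at its lowest located minimum at ωB97M-V/def2-TZVP//B3LYP-D3(BJ)/def2-SVP in the gas phase. For that height, the blind forecast of 32.0 kcal/mol for the barrier in electronic energy above the reactant at its lowest located minimum at ωB97M-V/def2-TZVP//B3LYP-D3(BJ)/def2-SVP in the gas phase was 0.5 kcal/mol too high, which counts as a hit.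

Now hold the structures still and change the method that scores them. Keeping the structures of the saddle point and of the minima on both sides as B3LYP-D3(BJ)/def2-SVP gave them, the barrier in electronic energy above the reactant at its lowest located minimum in the gas phase is 23.2 kcal/mol at B3LYP-D3(BJ)/def2-SVP, 23.1 kcal/mol at B3LYP-D3(BJ)/6-31G(d), 20.9 kcal/mol at B3LYP-D3(BJ)/def2-TZVP, 31.2 kcal/mol at ωB97X-D/6-311+G(d,p) and 31.5 kcal/mol at ωB97M-V/def2-TZVP. Take the geometry's own level as the reference for each shift. Set against B3LYP-D3(BJ)/def2-SVP, B3LYP-D3(BJ)/6-31G(d)//B3LYP-D3(BJ)/def2-SVP moves the barrier, counted from the reactant at its lowest located minimum, by 0.1 kcal/mol, which counts as about the same, both in electronic energy in the gas phase. Then, set against B3LYP-D3(BJ)/def2-SVP, B3LYP-D3(BJ)/def2-TZVP//B3LYP-D3(BJ)/def2-SVP lowers the barrier, counted from the reactant at its lowest located minimum, by 2.3 kcal/mol, both in electronic energy in the gas phase. Also, set against B3LYP-D3(BJ)/def2-SVP, ωB97X-D/6-311+G(d,p)//B3LYP-D3(BJ)/def2-SVP raises the barrier, counted from the reactant at its lowest located minimum, by 8.0 kcal/mol, both in electronic energy in the gas phase.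

That leaves the question of where the step leads. The path ends with a reaction energy in electronic energy between the minima at the two ends of the path at ωB97M-V/def2-TZVP//B3LYP-D3(BJ)/def2-SVP in the gas phase that comes to -7.0 kcal/mol. The geometry's own level gives a reaction energy in electronic energy between the minima at the two ends of the path at B3LYP-D3(BJ)/def2-SVP in the gas phase that comes to -14.0 kcal/mol. The fragments on their own give a reaction energy in electronic energy between the separate, relaxed molecules of the two sides at ωB97M-V/def2-TZVP//B3LYP-D3(BJ)/def2-SVP in the gas phase that comes to -2.5 kcal/mol. The blind forecast of -5.0 kcal/mol for the reaction energy in electronic energy between the separate, relaxed molecules of the two sides at ωB97M-V/def2-TZVP//B3LYP-D3(BJ)/def2-SVP in the gas phase was 2.5 kcal/mol too low.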